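Student: In `C1N(S(c2ccc(OCC)c(-c3[nH]c(=O)c4c([c:6](c(cc4OC)OC)[CH:7]=[CH2:3])n3)c2)(=O)=O)CCN(C1)C.[CH2:1][N:8](C)C>>N1(C)CCN(CC1)S(=O)(=O)c1ccc(c(c1)-c1[nH]c(c2c(cc(OC)[c:6](c2n1)[CH:7][CH2:3][CH2:1][N:8](C)C)OC)=O)OCC`, how high is the barrier, and how long is the new bond at the saddle point?

Tutor: On seeing these structures, the forecaster pictured the radical carbon C1 attacking the terminal vinyl carbon C3 and the unpaired electron coming to rest on C7. It expected that electron to be benzylic and spread into the fused ring. A new sigma bond would replace a pi bond, so the forecaster thought the step should be clearly exothermic and the transition state should come early.

The height of the barrier needed more thought. The forecaster reasoned that the lone pair on N8 would raise the energy of the half-filled orbital on C1 and make the radical strongly nucleophilic. That same donation should make the radical somewhat less reactive than a plain alkyl radical, but the forecaster expected a polar match with the alkene to offset this. The forecaster reasoned that the ring nitrogen and the lactam carbonyl would withdraw electron density from the vinyl group and favour charge transfer from the radical. The neighbouring methoxy group should push back slightly, and it might twist the vinyl group out of the ring plane at some cost in conjugation. The forecaster judged direct hindrance at C3 to be minimal. The forecaster expected the free energy barrier to stand somewhat above the electronic one, since the loosely held partners would lose soft motions at the saddle point. The forecaster reasoned that an early transition state would keep the forming C3-C1 bond long.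

Now turn to the drawing itself. In the substrate, C3 is the methylene end of the vinyl group, doubly bonded to C7, and C7 is joined to the ring carbon C6. In the dimethylaminomethyl radical, C1 is joined to N8, which carries two methyl groups. One bond forms, C3-C1, and C3-C7 becomes single.

What happens here is an attack of a carbon radical on the methylene carbon of a vinyl arene.

The origin of both geometries and energies is a neural network potential, OrbMol v2.

Keep one convention in mind: values are gas-phase free energy (low modes treated after Grimme, 1 atm and 298 K), counted from the two partners' complex.

To your first question, the calculation arrives at a barrier that comes to 9.1 kcal/mol. The blind guess of 7.0 kcal/mol for the barrier lies 2.1 kcal/mol under the calculated value. The step as a whole comes with a -17.7 kcal/mol reaction energy from the first minimum to the last. The start is one located arrangement of the partners, in one conformer, which need not be the lowest.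

Your second question needs the pictures set side by side. Begin with the bonds next to the reacting carbons: the computation finds C3-C7 measuring 1.33 Å in the path's first minimum, C7-C6 measuring 1.48 Å at the reactant end and N8-C1 measuring 1.38 Å at the reactant end of the path. The opposite side of the step pairs C3-C1 measuring 1.55 Å at the product end with a C3-C7 distance of 1.49 Å at the end of the path. Beside them stand C7-C6 measuring 1.40 Å at the path's end and N8-C1 measuring 1.45 Å at the end of the path. Between those two pictures lies the saddle point, with C3-C7 measuring 1.36 Å at the saddle point, C7-C6 measuring 1.46 Å at the saddle and N8-C1 measuring 1.38 Å at the transition state. The forming bond there shows C3-C1 measuring 2.29 Å at the saddle point. The forecast of 2.33 Å for C3-C1 is 0.04 Å longer than the calculated value. The potential aims to copy ωB97M-V in def2-TZVPD.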